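`CO[C:4](=[CH:10]/[CH:2]=[CH2:5])/[CH:1]=[CH:7]\[CH3:6]`

Let us put the molecule on the board: `C=C/C=C(\C=C/C)OC`. We have a chain of seven carbons with three double bonds, and we read it in the order C5, C2, C10, C4, C1, C7, C6. C6 is a methyl end and C5 is a methylene end. The methoxy group sits on C4, in the middle of the chain, with C10 on one side of it and C1 on the other. The hydrogen we follow is H6, one of the three on C6. Neither end of the chain carries the methoxy group, but C10 stands right next to the carbon that does.

Two paths leave this one structure, and on both of them H6 leaves C6. One path is the one-seven hydrogen shift to EZ-alkenes, where H6 travels to the other end of the chain: `CO[C:4](=[CH:10]/[CH:2]=[CH2:5])/[CH:1]=[CH:7]\[CH3:6]>>CO[C:4](/[CH:10]=[CH:2]\[CH3:5])=[CH:1]/[CH:7]=[CH2:6]`. Here H6-C5 forms and H6-C6 breaks. Along the chain, C6-C7, C1-C4 and C10-C2 each rise to a double bond, while C7-C1, C4-C10 and C2-C5 each drop to a single bond. We notice that the product, drawn plainly, reads exactly like the reactant, with the methyl end now at C5 and the methylene end at C6.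

The other path is the one-five hydrogen shift to E-alkene, where H6 stops at C10: `C=C/[CH:10]=[C:4](OC)\[CH:1]=[CH:7]/[CH3:6]>>C=C[CH2:10]/[C:4](OC)=[CH:1]\[CH:7]=[CH2:6]`. Here H6-C10 forms and H6-C6 breaks. C6-C7 and C1-C4 rise to a double bond, and C7-C1 and C4-C10 drop to a single bond. C10 ends as a saturated carbon between C4 and a vinyl group. The product is `C=C/C=C(\CC=C)OC`.

What should we make of this fork from the structures alone? The forecaster pictured the one-five shift as a tight passage, with the migrating hydrogen bent out of the best overlap. It reasoned that the longer chain of the one-seven shift could twist into a helix and leave the hydrogen in a relaxed position. It thought that the larger array would spread the electronic reorganisation over more atoms. The forecaster argued that the methoxy group on C4 would not reverse the ordering. The forecaster expected that the one-seven shift would have the lower barrier, and it guessed a size for the gap between the two.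

Now the heights. Barriers are counted from the reactant at its lowest located minimum; unless something else is named they are given in electronic energy, in the gas phase, at ωB97M-V/def2-TZVP//B3LYP-D3(BJ)/def2-SVP. The blind forecast that the one-seven hydrogen shift to EZ-alkenes path would have the lower barrier holds: the barrier in electronic energy above the reactant at its lowest located minimum at ωB97M-V/def2-TZVP//B3LYP-D3(BJ)/def2-SVP in the gas phase on the one-seven hydrogen shift to EZ-alkenes path, 28.2 kcal/mol, is lower than that on the one-five hydrogen shift to E-alkene path, 41.0 kcal/mol.

Next, the distance between them. The blind forecast of 8.0 kcal/mol for the gap by which the one-seven hydrogen shift to EZ-alkenes path would lie below the other, both barriers taken in electronic energy above the reactant at its lowest located minimum at ωB97M-V/def2-TZVP//B3LYP-D3(BJ)/def2-SVP in the gas phase, came out 4.8 kcal/mol too small.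

We go now to the saddle points themselves and watch H6 in transit. Bond orders are Wiberg bond orders in the IAO basis, at B3LYP-D3(BJ)/def2-SVP. We begin with the hydrogen on its way to C5. H6-C5 at the transition state of the one-seven hydrogen shift to EZ-alkenes path, 1.37 Å, and H6-C6, 1.39 Å, are about the same. For the new bond, H6-C5 stands at 49% of its change in bond order at the transition state of the one-seven hydrogen shift to EZ-alkenes path, and H6-C6 and H6-C5 are about equally far along at the transition state of the one-seven hydrogen shift to EZ-alkenes path.

Then we turn to the hydrogen on its way to C10. H6-C6 at the transition state of the one-five hydrogen shift to E-alkene path, 1.41 Å, is shorter than H6-C10, 1.48 Å. For its new bond, H6-C10 stands at 45% of its change in bond order at the transition state of the one-five hydrogen shift to E-alkene path.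

Let us set the two saddle points side by side. The two paths are about the same in the H6-C6 distance and the share of its change in bond order that H6-C6 has made, all at the transition state, and the transition state is central in both paths.

Then we look at the balance between each product and the reactant. The reaction energy in electronic energy between the separate, relaxed molecules of the two sides at ωB97M-V/def2-TZVP//B3LYP-D3(BJ)/def2-SVP in the gas phase on the one-seven hydrogen shift to EZ-alkenes path, 0.0 kcal/mol, is lower than that on the one-five hydrogen shift to E-alkene path, 1.3 kcal/mol.

We can now write the verdict on the board. The one-seven hydrogen shift to EZ-alkenes path is favoured over the one-five hydrogen shift to E-alkene path, of the paths computed. The barrier in electronic energy above the reactant at its lowest located minimum at ωB97M-V/def2-TZVP//B3LYP-D3(BJ)/def2-SVP in the gas phase of the one-five hydrogen shift to E-alkene path lies 12.8 kcal/mol above that of the one-seven hydrogen shift to EZ-alkenes path.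

Then we read the two heights again, this time as the geometry calculation has them: the barrier in electronic energy above the reactant at its lowest located minimum at B3LYP-D3(BJ)/def2-SVP in the gas phase on the one-seven hydrogen shift to EZ-alkenes path, 22.7 kcal/mol, is lower than that on the one-five hydrogen shift to E-alkene path, 39.5 kcal/mol.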